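We put the whole structure on the board first: `[H]/N=C1/NC[C@H](CCCCN2CCN/C2=N\[H])N1C[CH2:8][C@H:7]1[CH2:1][C@H:3]([CH3:2])[CH2:4][CH2:5][CH2:6]1`. We start at the far end, at a cyclic guanidine, a five-membered ring with two nitrogens and an imine on the carbon between them. A chain of four methylene groups leaves one ring nitrogen and runs to the ring carbon of a second cyclic guanidine, built on the same pattern. Each imine nitrogen carries a hydrogen. The ring nitrogen beside that substituted carbon carries an ethylene link, and the last carbon of the link is C8. C8 is bonded to C7 of a cyclohexane, and we now walk round that ring: C7-C1-C3-C4-C5-C6, and from C6 back to C7. These six ring atoms are the moving part. The step is a cyclohexane ring leaving its chair. We keep our eyes on this ring and let everything beyond C8 ride along. OrbMol v2 (a neural network potential) produced both energies and geometries. On the board, C1 sits between the two substituted ring carbons, and C3 carries the methyl carbon C2. C2 on C3 is equatorial and C8 on C7 is axial in the starting chair. Whether this chair is the lower of the two was not computed.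

The forecaster, given only the drawing and the motion, began from unsubstituted cyclohexane and its climb out of the chair. The arm through C8 seemed to matter most: in its axial seat it pressed against the axial hydrogens at C3 and C5, which already raised the starting chair. Leaving the chair let that arm swing outward into a pseudo-equatorial site, while the methyl could stay clear of any flagpole position if the twist took the favourable sense. Part of that relief was expected at the barrier and still more in the twist-boat, so both energies were placed under the parent values. Twisting around C7 and C3 looked to add little eclipsing, each atom being singly branched. The distant guanidine rings were taken as spectators, provided the chain held its folded shape, with any contact alike at both ends.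

Now we turn to the computed path. The potential imitates ωB97M-V in def2-TZVPD. We follow the ring from start to finish. The ring begins as a chair and ends as a twist-boat. The step ends before the other chair, which was not calculated. The total pucker of the ring moves from 0.57 Å through 0.59 Å at the top of the barrier to 0.76 Å. Gas-phase electronic energy is meant, measured from the starting form, unless said otherwise. What does the climb cost? We read a 10.7 kcal/mol barrier in electronic energy. A single starting conformer stands behind the barrier. We also write down 10.9 kcal/mol as the free energy of activation at 298 K (low modes treated after Grimme). The guess of 9.8 kcal/mol for the barrier in electronic energy came out 0.9 kcal/mol too low. The board also carries a return barrier of 4.7 kcal/mol in electronic energy. And where does the ring come to rest? The second minimum sits 6.0 kcal/mol above the first in electronic energy. The free energy of the step at 298 K comes to 6.0 kcal/mol. For the end minus the start in electronic energy the forecast was 4.2 kcal/mol, 1.8 kcal/mol too low.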